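What does the step `CC(=O)[O:2][CH2:3][CH3:9]>>CC(=O)[O+:2]=[CH-:3].[CH4:9]` do to its bonds, and what barrier does it carry?

The bond to be made is C9-H3; the bonds to be broken are C3-H3 and C9-C3. In the same step C3-O2 rises to a double bond. The steps of its class are taken from two public data sets and computed anew: those in which the same pattern of bonds between the same elements forms, breaks and changes in order.

The reactant is ethyl acetate, `[CH3:9][CH2:3][O:2]C(C)=O`, an ester with no ring in it. Its acetyl part is a methyl group on a carbonyl carbon, and that carbonyl carbon also bears the singly bonded O2. None of the atoms of the acetyl part carries a label in the reaction, and none of its bonds stands among those that change. O2 joins the acetyl part to the ethyl group. The ethyl group has two carbons. C3, the methylene carbon, bears O2, C9, H3 and one further hydrogen. C9, the methyl end, bears C3 and three hydrogens, none of them labelled.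

One molecule gives two. The chain of the ethyl group is cut: C9 parts from C3 and takes H3 with it. At the saddle point of this step C3, H3 and C9 form a three-membered ring, and C3-O2 lies outside that ring.

In `[CH-:3]=[O+:2]C(C)=O` the new feature is the double bond between C3 and O2: C3 now bears one hydrogen and a formal negative charge, and O2 bears a formal positive charge and keeps the acetyl part. The two formal charges cancel, and the fragment is neutral. The second product, `[CH4:9]`, is methane, in which C9 bears the former H3 as its fourth hydrogen.

The geometries come from B3LYP-D3(BJ)/def2-SVP; the barriers, electronic energies in the gas phase, count from the minimum at the reactant end of the path.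

From B3LYP/def2-SVP to B3LYP-D3(BJ)/def2-SVP this step's barrier goes from 92.4 kcal/mol to 92.4 kcal/mol: by 0.0 kcal/mol.

Among the 223 steps of its class computed alike the median move is -0.3 kcal/mol; between -0.6 kcal/mol and +0.2 kcal/mol lie eight of ten: this step lies inside that span.

The class's median move, -0.3 kcal/mol, is small: what counts on a next step of this class computed alike is the allowance: the barrier at B3LYP/def2-SVP with the median added came within 0.5 kcal/mol of the barrier at B3LYP-D3(BJ)/def2-SVP in eight of ten or more of these steps.

On this step itself 92.4 kcal/mol with the median added gives 92.1 kcal/mol, 0.3 kcal/mol from the 92.4 kcal/mol at B3LYP-D3(BJ)/def2-SVP: within that allowance; with nothing added the two barriers lie 0.0 kcal/mol apart; this step is one of the 223 steps counted.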